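How much does the barrier of this step depend on the kind of calculation behind it?

Start with the groups on the reacting atoms in `COC[C@@H:5]1[CH2:9][C:6](=O)[CH2:2]1>>COC[CH:5]=[CH2:2].O=[C:6]=[CH2:9]`. C6 is the carbonyl carbon, with C9 and C2 as the methylene groups on either side of it. C5 bears the methoxymethyl group and one hydrogen, and it is bonded to both C9 and C2. The step drawn here, read from left to right, is a [2+2] cycloreversion of a cyclobutanone to a ketene and an alkene. The reactant has a ring of four carbon atoms. Two ring bonds break, C9-C5 and C2-C6, and the ring opens into two molecules. C9-C6 rises to a double bond, and C5-C2 rises to a double bond. The new molecules are the ketene `[CH2:9]=[C:6]=O`, whose C6 now bears double bonds to oxygen and to C9, and the alkene `[CH2:2]=[CH:5]COC`, whose C5 now bears a double bond to the terminal C2.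

Electronic energies in the gas phase, barriers from the reactant at its lowest located minimum; both levels on geometries from B3LYP-D3(BJ)/def2-SVP. From B3LYP-D3(BJ)/def2-SVP to B3LYP-D3(BJ)/def2-TZVP this step's barrier goes from 47.6 kcal/mol to 44.4 kcal/mol: by -3.2 kcal/mol. Eight of ten of the 44 steps of its class computed alike show a move between -4.3 kcal/mol and -3.1 kcal/mol, with a median of -3.5 kcal/mol: this step lies inside that span. To estimate the barrier at B3LYP-D3(BJ)/def2-TZVP of a next step computed alike, take its barrier at B3LYP-D3(BJ)/def2-SVP, add the median of the class and keep 0.8 kcal/mol as allowance; eight of ten or more of the counted steps lay inside. Left as it stands, this step's 47.6 kcal/mol at B3LYP-D3(BJ)/def2-SVP lies 3.2 kcal/mol from its barrier at B3LYP-D3(BJ)/def2-TZVP; once the median is added the distance is 0.3 kcal/mol (the sum: 44.1 kcal/mol): within the allowance. The 44 steps counted include this step.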